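The two starting structures, `C/[C:5](C1OCCO1)=[S+:4]\[O-:2]` and `FC(F)(F)[C:3]#[CH:7]`, can join in two ways, and the same atoms react on both. In the first structure, C5 carries a methyl group and a dioxolane ring and is double-bonded to S4, which bears a formal positive charge; O2, attached to S4, bears the formal negative charge. In the alkyne, C3 carries the trifluoromethyl group and C7 carries a hydrogen. Each path joins C5 and O2 to the two carbons of the triple bond, and these two carbons differ. What separates the paths is which alkyne carbon meets C5 and which meets O2. On the substituted carbon at oxygen path, C5-C7 and O2-C3 form, giving `C[C@:5]1(C2OCCO2)[CH:7]=[C:3](C(F)(F)F)[O:2][S:4]1`. On the substituted carbon at carbon path, C5-C3 and O2-C7 form, giving `C[C@@:5]1(C2OCCO2)[S:4][O:2][CH:7]=[C:3]1C(F)(F)F`. The trifluoromethyl group thus ends up on the ring carbon bonded to O2 in one product and on the ring carbon bonded to C5 in the other. On both paths C5-S4 drops to a single bond and C3-C7 drops to a double bond. Either product holds a new ring of five atoms: C5, S4, O2, C3 and C7. At each transition state the reacting atoms likewise form a ring of five atoms.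

Several things are open. How far have the new bonds come at each transition state, and do the two bonds of a path keep pace? How high is each barrier from the common starting point? Can the two paths be told apart by that barrier?

For the bonds, a scale comes in: the bond orders are of Wiberg's kind, in the IAO basis, at B3LYP-D3(BJ)/def2-SVP. In the calculation, on the way to `C[C@:5]1(C2OCCO2)[CH:7]=[C:3](C(F)(F)F)[O:2][S:4]1`, C5-C7 has covered 34% of the way to its product bond order at the transition state of the substituted carbon at oxygen path, and O2-C3 has covered 27% of the way to its product bond order. The two forming bonds have made 30% of their change in bond order on average, with a synchronicity of 0.89 at the transition state of the substituted carbon at oxygen path. On the way to `C[C@@:5]1(C2OCCO2)[S:4][O:2][CH:7]=[C:3]1C(F)(F)F`, C5-C3 has covered 28% of the way to its product bond order at the transition state of the substituted carbon at carbon path, and O2-C7 has covered 32% of the way to its product bond order. The two forming bonds have made 30% of their change in bond order on average, with a synchronicity of 0.94 at the transition state of the substituted carbon at carbon path.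

How high do these two saddle points lie? Barriers are counted from the separated molecules; unless something else is named they are given in electronic energy, in the gas phase, at ωB97M-V/def2-TZVP//B3LYP-D3(BJ)/def2-SVP. Set side by side, the barrier in electronic energy above the separated molecules at ωB97M-V/def2-TZVP//B3LYP-D3(BJ)/def2-SVP in the gas phase on the substituted carbon at oxygen path, 20.6 kcal/mol, and that on the substituted carbon at carbon path, 19.8 kcal/mol, are about the same. As a gap, the barrier in electronic energy above the separated molecules at ωB97M-V/def2-TZVP//B3LYP-D3(BJ)/def2-SVP in the gas phase of the substituted carbon at carbon path and that of the substituted carbon at oxygen path lie 0.8 kcal/mol apart, which counts as about the same. For the verdict, the substituted carbon at carbon path and the substituted carbon at oxygen path lie too close to name a winner.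

Where do the saddle points stand between the starting structures and the rings? The transition state is early in both paths. How do the two paths compare in bond change? The mean share of their change in bond order that the two forming bonds have made at the transition state of the substituted carbon at oxygen path, 30%, and that at the transition state of the substituted carbon at carbon path, 30%, are about the same. And how do the two new bonds stand to each other on the path that joins C5 to C3? At the transition state of the substituted carbon at carbon path, O2-C7 and C5-C3 are about equally far along. What of the closed rings themselves? The reaction energy in electronic energy between the separate, relaxed molecules of the two sides at ωB97M-V/def2-TZVP//B3LYP-D3(BJ)/def2-SVP in the gas phase on the substituted carbon at oxygen path, -56.9 kcal/mol, is higher than that on the substituted carbon at carbon path, -60.2 kcal/mol. How far does the gap hang on the level? The barrier in electronic energy above the separated molecules at B3LYP-D3(BJ)/def2-SVP in the gas phase on the substituted carbon at carbon path, 8.7 kcal/mol, is lower than that on the substituted carbon at oxygen path, 10.7 kcal/mol.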